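What does the barrier of this step come to, and what margin do I keep on a further step like it?

Start with the drawing: `C/[CH:2]=[N:1]\O.C=[N:5][C:7](=C)C>>C=[N:5][CH:2](C)[N:1](O)[C:7](=C)C`. On the left, `C/[CH:2]=[N:1]\O` is the oxime of acetaldehyde: C2 carries a methyl group and a hydrogen and is double-bonded to N1, and N1 carries a hydroxyl group. Its partner `C=[N:5][C:7](=C)C` is an azadiene: N5 is double-bonded to a methylene end and single-bonded to C7, and C7 carries a methyl group and, through a double bond, a second methylene end.

The steps classed with this one are steps that start from two molecules, taken from a public data set and computed anew; they share one pattern of bonds with it: two carbon-nitrogen bonds form, a carbon-nitrogen bond breaks and a carbon-nitrogen double bond becomes a single bond. Membership goes by the changing bonds and by which of them share an atom, not by what else the molecules bear; the largest member has 10 non-hydrogen atoms.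

Now put those changes on the labelled atoms. N5-C2 forms, joining the nitrogen of the azadiene to the carbon of the oxime. C7-N1 forms, joining the carbon that carries the methyl group in the azadiene to the nitrogen of the oxime. C7-N5 breaks, and C2-N1 drops to a single bond. At the saddle point C2, N1, C7 and N5 form a ring of four atoms. In the product, `C=[N:5][CH:2](C)[N:1](O)[C:7](=C)C`, C2 and N1 stand between N5 and C7 in an open chain: C2 now bears N5, N1, its methyl group and its hydrogen, and N1 bears C2, C7 and the hydroxyl group.

Measured from the separated molecules, the two barriers share one level, B3LYP-D3(BJ)/def2-SVP, which also gave geometries and harmonic frequencies; each gas counts as ideal, 1 atm, 298.15 K; in this class two molecules meet at the saddle point. The Gibbs free energy of activation is the electronic barrier plus the changes in zero-point energy and thermal enthalpy, plus the entropy term, which is minus the temperature times the change in entropy. In free energy the barrier of this step reads 71.4 kcal/mol, in electronic energy 56.6 kcal/mol: they differ by the correction, +14.8 kcal/mol. At the saddle point the two partners travel and tumble as one body; the free motion that is lost shows in the entropy term, +14.9 kcal/mol by itself. 102 steps of the class are counted: their median correction is +13.9 kcal/mol, and four of five run from +12.0 kcal/mol to +15.1 kcal/mol; this step's correction lies inside that range. To estimate a further step of this class, add 13.9 kcal/mol to its electronic barrier and expect to be within 1.9 kcal/mol, as for at least four in five counted steps. Applied here the rule yields 70.5 kcal/mol, the calculation 71.4 kcal/mol; that leaves 0.9 kcal/mol, which is inside the margin.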